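I begin with what the forecaster had. It had the structures, the bonds that change and the question. It had no number of the calculation. Here is the step as drawn: `[NH2+:5]([C@](OCC(F)(F)F)(CO/N=C1\C=Cc2cc(Cl)ccc21)[O-:10])CCC.c1cc[c:2](=[O:8])[nH:9]c1>>[OH:10][C@](CO/N=C1\C=Cc2cc(Cl)ccc21)(OCC(F)(F)F)[NH:5]CCC.c1c[n:9][c:2](cc1)[OH:8]`. In kind, the step is a proton relay by way of 2-pyridone that turns a zwitterionic tetrahedral adduct into the neutral one.

I read the drawing. The substrate carries a positive formal charge on N5 and a negative one on O10, and both atoms are bonded to one carbon. N5 bears H5. In the pyridone, N9 bears H9, and O8 stands on C2. On the product side, O10 bears the former H9 and O8 bears the former H5. So O10-H9 forms and H5-O8 forms, while N5-H5 breaks and N9-H9 breaks. That makes two bonds formed and two lost. I fix that and move on.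

Now the forecaster's thinking, one step at a time. The forecaster reasoned that separated charges would be very costly here. It expected neutralising them to be strongly downhill, even after paying for the tautomer change. The forecaster concluded that the barrier would be very low. The forecaster judged the alkoxide oxygen O10 to be the strongest driving force, so N9-H9 should be clearly elongated at the saddle point. The forecaster argued that O8 should become strongly basic only once N9 has lost H9. It expected N5-H5 to be only moderately stretched at the transition state for that reason. I note those three expectations and turn to the calculation.

Behind the geometries and energies stands OrbMol v2, which is a neural network potential. The measure is gas-phase electronic energy, from the path's first minimum, save where noted; at the start of the path the molecules form one complex.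

How high is the step? The climb comes out as a barrier of 5.5 kcal/mol. The blind guess of 3.0 kcal/mol for the barrier turned out 2.5 kcal/mol too low. Next comes a reaction energy that comes to -3.5 kcal/mol from the first minimum to the last, where the products stay together as one complex. The barrier rests on one initial conformer.

Now the bonds, hydrogen by hydrogen. The Wiberg bond orders are those of GFN2-xTB. I take H5 now. The reactant side has an N5-H5 distance of 1.06 Å in the path's first minimum, and the saddle point has an N5-H5 length of 1.18 Å at the transition state. The guess of 1.15 Å for N5-H5 ended up 0.03 Å too short. I stay with this hydrogen and write down its bond orders. The saddle point shows N5-H5 with a bond order of 0.56 and H5-O8 with a bond order of 0.32. On the oxygen of the pyridone, the transition state has H5-O8 of length 1.33 Å in the transition state, and the product has an H5-O8 separation of 1.00 Å at the product end of the path. The ring carbon bonded to that oxygen gets its own number: the saddle point shows O8-C2 with a bond order of 1.34 at the transition state.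

I turn to H9. At the saddle point I read O10-H9 with a bond order of 0.45 and N9-H9 with a bond order of 0.41. The oxygen that carried the negative charge has O10-H9 at 1.19 Å at the saddle, and the product has an O10-H9 distance of 0.99 Å at the end of the path. Set side by side, H5-O8 in the transition state, 1.33 Å, is longer than O10-H9, 1.19 Å.

One bond remains. That is N9-H9, which breaks. The reactant side has N9-H9 at 1.05 Å at the reactant end, and the saddle point has N9-H9 measuring 1.30 Å in the transition structure. The forecast of 1.32 Å for N9-H9 proved 0.02 Å too long. The potential imitates ωB97M-V with def2-TZVPD. A correction fitted to DFT on similar steps lowered the energy of the saddle point by three tenths of a kcal/mol.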